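`C[c:5]1o[c:3](C)[cH:7][cH:4]1.Fc1cc(F)cc([CH:2]=[O:1])c1`

The bonds change in a ring of six atoms, C5, C4, C7, C3, O1 and C2, and the labels of the drawn reaction mark each of them: `C[c:5]1o[c:3](C)[cH:7][cH:4]1.Fc1cc(F)cc([CH:2]=[O:1])c1>>C[C@:5]12O[C@:3](C)([CH:7]=[CH:4]1)[O:1][C@@H:2]2c1cc(F)cc(F)c1`. The step drawn here, read from left to right, is a hetero-Diels-Alder reaction of a diene with a heterodienophile. On the left stand two molecules. One is a five-membered ring with an oxygen atom between C5 and C3, and each of these two carbons carries a methyl group. The other is an aldehyde: its carbon C2 is bonded to a phenyl ring bearing two fluorine atoms. Reading across to the product, two bonds form, C5-C2 and C3-O1. C2-O1 drops to a single bond. C5-C4 and C7-C3 each drop to a single bond, and C4-C7 rises to a double bond. The oxygen atom of the five-membered ring stays bonded to both C5 and C3, so it becomes a bridge in the bicyclic product. The transition state on this path is endo.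

How high is the barrier to that transition state? Which kind of energy is meant when one figure is quoted for it, and what becomes of the figure from one kind to the next?

The level is ωB97M-V/def2-TZVP//B3LYP-D3(BJ)/def2-SVP in the gas phase, the energies are given in electronic energy and a barrier is counted from the separated molecules, unless something else is named. On this convention the step faces an 18.6 kcal/mol barrier at ωB97M-V/def2-TZVP//B3LYP-D3(BJ)/def2-SVP in the gas phase, in electronic energy, above the separated molecules. The first correction is the zero-point energy, and with it the calculation arrives at a 19.8 kcal/mol barrier at ωB97M-V/def2-TZVP//B3LYP-D3(BJ)/def2-SVP in the gas phase, in electronic energy with zero-point energy, above the separated molecules. At B3LYP-D3(BJ)/def2-SVP in the gas phase, electronic energy with zero-point energy in place of electronic energy raises the barrier, counted from the separated molecules, by 1.2 kcal/mol.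

The enthalpy of activation is the enthalpy difference between the transition state and the separated molecules, in which zero-point energy, thermal energy and the pressure-volume term join the electronic energy. For this step the computed value is a 19.1 kcal/mol barrier at ωB97M-V/def2-TZVP//B3LYP-D3(BJ)/def2-SVP in the gas phase, in enthalpy, above the separated molecules. At B3LYP-D3(BJ)/def2-SVP in the gas phase, enthalpy in place of electronic energy moves the barrier, counted from the separated molecules, by 0.5 kcal/mol: the two values count as about the same.

Free energy comes next, and here the saddle point stands at a 33.3 kcal/mol barrier at ωB97M-V/def2-TZVP//B3LYP-D3(BJ)/def2-SVP in the gas phase, in free energy (harmonic, 1 atm), above the separated molecules. At B3LYP-D3(BJ)/def2-SVP in the gas phase, free energy (harmonic, 1 atm) in place of electronic energy raises the barrier, counted from the separated molecules, by 14.7 kcal/mol. A different treatment of the low modes gives a 34.2 kcal/mol barrier at ωB97M-V/def2-TZVP//B3LYP-D3(BJ)/def2-SVP in the gas phase, in free energy (low modes after Grimme, 1 atm), above the separated molecules. At B3LYP-D3(BJ)/def2-SVP in the gas phase, free energy (low modes after Grimme, 1 atm) in place of electronic energy raises the barrier, counted from the separated molecules, by 15.6 kcal/mol. The last choice is the standard state, which leads to a 31.4 kcal/mol barrier at ωB97M-V/def2-TZVP//B3LYP-D3(BJ)/def2-SVP in the gas phase, in free energy (harmonic, 1 M), above the separated molecules. With the other treatment of the low modes, the figure is a 32.3 kcal/mol barrier at ωB97M-V/def2-TZVP//B3LYP-D3(BJ)/def2-SVP in the gas phase, in free energy (low modes after Grimme, 1 M), above the separated molecules.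

Where does the step lead? The path ends with a 14.4 kcal/mol reaction energy at B3LYP-D3(BJ)/def2-SVP in the gas phase, in electronic energy, between the minima at the two ends of the path. The step also has a 5.7 kcal/mol reaction energy at ωB97M-V/def2-TZVP//B3LYP-D3(BJ)/def2-SVP in the gas phase, in electronic energy, between the minima at the two ends of the path.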